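Start with what you can read off the drawing. Here is the step: `CN(C)C(=O)[C@@H:8](C)[C:9](=O)[N:6]=[N+:1]=[N-:2]>>CN(C)C(=O)[C@@H:8](C)[N:6]=[C:9]=O.[N:1]#[N:2]`. What sits at the reacting atoms? C9 is a carbonyl carbon: it carries its oxygen, and it is joined to N6 on one side and to C8 on the other. N6 opens a chain of three nitrogens, N6, N1 and N2, drawn with double bonds throughout, a positive charge on N1 and a negative charge on N2. That chain is an azide group, and the reactant `C[C@@H:8]([C:9](=O)[N:6]=[N+:1]=[N-:2])C(=O)N(C)C` is an acyl azide. And C8? It is a stereocentre as drawn, bearing a hydrogen, a methyl group and the dimethylamide group, whose carbonyl carbon is bonded directly to C8. So the neighbour of C9 carries a second carbonyl group, and that group keeps all its own bonds from left to right.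

The step drawn here, read from left to right, is a Curtius rearrangement.

What has to happen? Follow the atoms across the arrow. On the right you find two molecules: `C[C@@H:8]([N:6]=[C:9]=O)C(=O)N(C)C`, an isocyanate, and `[N:1]#[N:2]`, dinitrogen. Two bonds break and one forms. N6-N1 breaks, and N1 and N2 leave as dinitrogen, with N1-N2 drawn as a triple bond where the azide group has a double bond. C8-C9 breaks too, and C8-N6 forms as a new bond. C8 has moved from carbon to nitrogen, and it takes its hydrogen, its methyl group and the dimethylamide group with it. C9 keeps its oxygen and stays on N6, and C9-N6, a single bond on the left, rises to a double bond on the right. Where N6 had a carbon and a nitrogen as neighbours, it ends with two carbons, C8 and C9. C9 ends with two neighbours, N6 and its oxygen. Where along the path does the saddle point of this step lie, and where does the step stand in its class?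

A bond's progress is the share made of its change in Wiberg bond order from end to end of the path; the energies, electronic, in the gas phase, at B3LYP-D3(BJ)/def2-SVP, count from the minimum at the reactant end of the path. 34.7 kcal/mol up to the saddle point, -47.7 kcal/mol from end to end of the path. At the saddle point C8-N6 measures 2.20 Å (bond order 0.16), C8-C9 measures 1.61 Å (bond order 0.76) and N6-N1 measures 1.79 Å (bond order 0.48). On the mean the three forming and breaking bonds have come 34% of their way at the saddle point; the 165 steps of its class computed alike show a median of 35%, eight of ten between 33% and 36%: this step lies at the lower edge of that span, within a point of its end. Cut in two at their median reaction energy, -47.7 kcal/mol, these steps stand so: the more downhill half has its saddle points at a median of 35%, the other half at 35%: within a point of each other: in this class the two halves do not part; this step is of the more downhill half. Three classes computed alike, in the order of their median reaction energies, each with that median and with the median of how far the bonds have come at its saddle points: this step's class, 165 steps: -47.7 kcal/mol, 35%; a 1,3-dipolar cycloaddition of a diazo compound to an alkene, 657 steps: -23.3 kcal/mol, 34%; a cheletropic loss of carbon monoxide from a cyclic ketone to a diene, 333 steps: +28.4 kcal/mol, 58%. A next step of this step's class has 2 points to allow for around the class's median: eight of ten or more of its steps keep within that. With the geometries unchanged, a better level, ωB97M-V/def2-TZVP, gives this step a barrier of 27.8 kcal/mol and a reaction energy of -55.0 kcal/mol. At ωB97M-V/def2-TZVP the median reaction energy for this step's class would be about -56 kcal/mol in place of -47.7 kcal/mol. At ωB97M-V/def2-TZVP the median reaction energy for the 1,3-dipolar cycloaddition of a diazo compound to an alkene would be about -31 kcal/mol in place of -23.3 kcal/mol.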